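Seeing `c1cccc(C[N:7]2C(C)N(Cc3ccccc3)CCC2)c1.[CH3:4][Cl:1]>>C[C@H]1N(Cc2ccccc2)CCC[N@+:7]1(Cc1ccccc1)[CH3:4].[Cl-:1]`, the forecaster thought of charge. It reasoned that two neutral molecules become a cation and an anion here, and that the transition state would be high and late.

I pause and read the drawing for myself. The ring has six atoms, and two of them are nitrogen. Each ring nitrogen bears a benzyl group. The ring carbon between them bears a methyl group. N7 is one of those nitrogens. C4 is the methyl carbon of the chloromethane, bonded to Cl1. N7-C4 forms. C4-Cl1 breaks. The change drawn is a displacement of halide from an alkyl halide by a tertiary amine.

Back to the forecaster, and to its barrier. The forecaster judged N7 a fairly good nucleophile. It reasoned that three alkyl-type substituents would disperse the positive charge. The forecaster expected the benzyl groups to stabilise the developing cation as well. Against this, the groups around N7 should resist the incoming methyl group. The forecaster reasoned that the open methyl carbon would keep this resistance moderate. The forecaster argued that bringing two molecules together would add a further free-energy cost to the electronic barrier. It reasoned that a large, flexible substrate should pay a little extra. The forecaster concluded with one figure for the barrier.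

Now its lengths. The forecaster reasoned that a late transition state would stretch the carbon-chlorine bond beyond its normal length. It expected the forming nitrogen-carbon bond to stay clearly longer than the final bond, and that the groups around N7 would keep it from getting any shorter.

I have three items to check: one barrier and two lengths. I commit to that list and turn to the calculation.

Energies and geometries rest on the neural network potential OrbMol v2. The measure is gas-phase free energy (1 atm, 298 K, Grimme's treatment of low modes), from the isolated molecules, save where noted.

I ask for the height first. The calculation finds a 37.5 kcal/mol barrier. The blind forecast of 36.0 kcal/mol for the barrier was 1.5 kcal/mol too low. The path started from one starting conformer.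

Now the geometry. The computed saddle point shows an angle N7-C4-Cl1 of 175° at the saddle. Wiberg bond orders and charges come from GFN2-xTB.

I take the bond that forms. The saddle point shows a bond order of 0.41 for N7-C4 at the saddle point. I also note N7-C4 at 1.50 Å at the product end of the path. Computed at the saddle point, there is an N7-C4 distance of 1.96 Å in the transition structure. The forecast of 2.00 Å for N7-C4 ended up 0.04 Å too long.

Last, the bond that breaks. The reactants give C4-Cl1 of length 1.79 Å at the path's start. The saddle point has a bond order of 0.49 for C4-Cl1 in the transition state, and beside it stands a C4-Cl1 distance of 2.34 Å in the transition structure. The guess of 2.40 Å for C4-Cl1 came out 0.06 Å too long. The potential was fitted to ωB97M-V/def2-TZVPD.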